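`O=[N+]([O-])c1ccc([C:8]#[N+:4][CH2-:3])cc1.FC(F)[C:7]#[CH:6]>>O=[N+]([O-])c1ccc([C:8]2=[N:4][CH2:3][CH:6]=[C:7]2C(F)F)cc1`

`O=[N+]([O-])c1ccc([C:8]#[N+:4][CH2-:3])cc1.c1cc([C:7]#[CH:6])co1>>O=[N+]([O-])c1ccc([C:8]2=[N:4][CH2:3][CH:6]=[C:7]2c2ccoc2)cc1`

Taken from left to right as drawn, the one reaction is a 1,3-dipolar cycloaddition of a nitrile ylide to an alkyne and so is the other.

Swap one group and the two drawings are otherwise identical: the group on C7 is difluoromethyl in the difluoromethyl member and 3-furyl in the 3-furyl member. The difluoromethyl group is one carbon carrying two fluorines and a hydrogen. The 3-furyl group is a furan ring, joined to C7 through a ring carbon that has no bond to the ring oxygen.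

On the left-hand side of both members stands the same nitrile ylide: a nitrophenyl ring on C8, C8 triple-bonded to N4, and N4 bonded to the methylene end C3, with a formal plus on N4 and a formal minus on C3. Beside it stands a terminal alkyne, with C7 triple-bonded to C6 and a hydrogen on C6.

The right-hand side is one molecule, built around a ring of five atoms: C8, N4, C3, C6 and C7, in that order. In both members it has two new bonds, C8-C7 and C3-C6. No link between two atoms is gone outright: C8-N4 is drawn triple on the left and double on the right, C7-C6 likewise, and the formal charges on N4 and C3 are absent on the right.

The changed group sits on C7 on both sides, directly on an atom whose bonds change. On the left that carbon is one end of the alkyne; on the right it is a ring carbon, bonded to C8 through a new bond and to C6 through the double bond.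

Neither the kind of energy nor the medium changes: each number is an electronic reaction energy in the gas phase; both reaction energies are defined alike: the difference between the separate, relaxed molecules of the two sides, with the left-hand side subtracted; a difference of 1.0 kcal/mol or less is too close to call; above that, the lower reaction energy is the more negative or less positive one; at neither level is a structure relaxed again: reactants and products stand as optimised at B3LYP-D3(BJ)/def2-SVP.

At B3LYP/def2-SVP the difluoromethyl member shows a reaction energy of -90.8 kcal/mol, the 3-furyl member one of -82.7 kcal/mol; the difference comes to 8.1 kcal/mol, and the lower value belongs to the difluoromethyl member.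

The difluoromethyl member has a reaction energy of -98.1 kcal/mol at B3LYP-D3(BJ)/def2-SVP, the 3-furyl member one of -91.8 kcal/mol: the difluoromethyl member is lower in reaction energy by 6.3 kcal/mol.

Subtracting the difluoromethyl member's reaction energy from the 3-furyl member's gives the energy of a formal exchange: the 3-furyl member's reaction forwards, the difluoromethyl member's backwards.

Between B3LYP/def2-SVP and B3LYP-D3(BJ)/def2-SVP the shifts in reaction energy are -7.3 kcal/mol for the difluoromethyl member, -9.1 kcal/mol for the 3-furyl member; the difference was +8.1 kcal/mol and becomes +6.3 kcal/mol: a change of 1.8 kcal/mol.

For 175 pairs from 187 reactions of the class, the median sizes are 7.1 kcal/mol for the shift of a reaction energy and 0.9 kcal/mol for the change of a difference; in eight pairs out of ten the change stays at 1.7 kcal/mol or less; a lower member can be named at B3LYP/def2-SVP in 109 pairs: at B3LYP-D3(BJ)/def2-SVP the same member is lower in 75, the other in none, and the call is too close in 34; this pair is part of that count.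

In the case of one more pair from this class, the difference at B3LYP/def2-SVP serves as the estimate at B3LYP-D3(BJ)/def2-SVP, to within 1.7 kcal/mol eight times out of ten; the lower member stays the lower in 75 of 109 pairs that can be ranked; for a single reaction energy the median shift is 7.1 kcal/mol, two times the difference's 0.9 kcal/mol or more; what is measured is the change of level, not the error of either level.

Carried over unchanged, this pair's difference would be off by 1.8 kcal/mol, outside the 1.7 kcal/mol allowed; at B3LYP/def2-SVP as at B3LYP-D3(BJ)/def2-SVP, the lower reaction energy belongs to the difluoromethyl member.

How often such an estimate holds was counted on some computed cases of the class; for further cases it may hold less often.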